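`O=[C:7]1[CH:2]=[C:3](F)[C@@H:6]1F>>O=[C:7]=[CH:2]/[C:3](F)=[CH:6]\F`

`O=[C:7]1[CH:2]=[C:3](c2ccncc2)[C@@H:6]1F>>O=[C:7]=[CH:2]/[C:3](c1ccncc1)=[CH:6]\F`

Read from left to right, both reactions drawn here are of one class: each is an electrocyclic ring opening of a cyclobutenone to a vinylketene.

One thing differs between the two starting materials: the group on C3 is a fluorine atom in the fluoro member and a pyridine ring in the 4-pyridyl member. The ring is joined to C3 through the carbon opposite its nitrogen. The rest of the drawing is the same in both. Each molecule is built on a four-membered ring of carbons: C7, C2, C3 and C6. C7 carries the ketone oxygen. C2 carries a hydrogen and is double-bonded to C3. C6 carries a hydrogen and a fluorine and is a stereocentre. In both members the C7-C6 bond breaks and the ring opens. No new bond forms between atoms that were apart. The remaining ring bonds change as well: C7-C2 rises to a double bond, C3-C6 rises to a double bond, and C2-C3 drops to a single bond. C3 keeps the same neighbours; it stands next to C6, one end of the breaking bond, and two bonds from C7, the other end. Each product is an open chain: a ketene unit at C7 and C2, joined through C2-C3 to an alkene, C3-C6, with the changed group on C3 and a fluorine on C6.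

The zero of both barriers is the reactant at its lowest located minimum; one set of geometries, from B3LYP-D3(BJ)/def2-SVP, serves both levels; which barrier is the lower is said only for gaps over 1.0 kcal/mol; all barriers here are electronic energies in the gas phase.

At M06-2X/def2-TZVP the calculation gives 32.9 kcal/mol for the fluoro member and 35.9 kcal/mol for the 4-pyridyl member; the gap is 3.0 kcal/mol, and the lower barrier is the fluoro member's.

At ωB97M-V/def2-TZVP the barrier is 33.5 kcal/mol for the fluoro member and 36.9 kcal/mol for the 4-pyridyl member; the fluoro member's is the lower by 3.4 kcal/mol.

With the change of level the fluoro member's barrier moves by +0.6 kcal/mol and the 4-pyridyl member's by +1.0 kcal/mol: the gap (the 4-pyridyl member's barrier less the fluoro member's) goes from +3.0 kcal/mol to +3.4 kcal/mol and so moves by 0.4 kcal/mol.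

Taking the counted pairs of the class together, 350 pairs of 307 reactions, the median size of a barrier's move is 0.8 kcal/mol, that of a gap's move 0.2 kcal/mol; 0.4 kcal/mol or less holds for eight of ten gaps; where the gap is called at M06-2X/def2-TZVP, in 223 pairs, the order holds at ωB97M-V/def2-TZVP in 205, turns in none and is too close to call in 18; the count holds this pair too.

As for a further pair of this class, the gap at M06-2X/def2-TZVP stands for the gap at ωB97M-V/def2-TZVP, give or take 0.4 kcal/mol in eight cases of ten; a barrier by itself moves by 0.8 kcal/mol in the median, at least twice as far as a gap (0.2 kcal/mol); the 0.4 kcal/mol comes from the spread of the gaps' moves and holds nothing of the error of either level.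

This pair's own move of the gap, 0.4 kcal/mol, lies within the 0.4 kcal/mol of eight in ten; the pair's order holds: the fluoro member has the lower barrier at M06-2X/def2-TZVP and at ωB97M-V/def2-TZVP.

How often such an estimate holds was counted on some computed cases of the class; for further cases it may hold less often.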